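Take `C=[C:7]1C[C:8](C)=[C:5](N)[NH:2]1>>[H]/[N:2]=[C:5](\N)[C:8]1(C)C[C:7]1=C`: C7-C8 has to be made and N2-C7 has to be broken. What changes in this step is this: a carbon-carbon bond forms, a carbon-nitrogen bond breaks, a carbon-nitrogen single bond becomes a double bond and a carbon-carbon double bond becomes a single bond; the class of this step holds steps that start from one molecule, taken from two public data sets and computed anew, that share one pattern of such changes with it. The class takes in which changing bonds share an atom and leaves out all else in a structure; in size the members go up to 10 non-hydrogen atoms.

The reactant is one five-membered ring of four carbons and one nitrogen, N2, which carries a hydrogen and is bonded to C5 and C7. C5 carries an amino group and a double bond to C8, and C8 carries a methyl group. C7 carries a methylene end by a double bond outside the ring. The fifth ring atom is an unlabelled methylene carbon bonded to C7 and to C8, so these two atoms stand one atom apart. On the other side of the ring, N2 and C5 lie between them. N2-C5 rises to a double bond, and C5-C8 drops to a single bond. At the saddle point the reacting atoms N2, C5, C8 and C7 form a ring of four atoms. The product has a new three-membered ring, made of C7, C8 and the methylene carbon. C8 now bears C5 as a group outside this ring. N2 now has C5 and its hydrogen as its sole neighbours.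

Measured from the minimum at the reactant end of the path, the two barriers share one level, B3LYP-D3(BJ)/def2-SVP, which also gave geometries and harmonic frequencies; the gas counts as ideal, 1 atm, 298.15 K; in this class one molecule passes through the saddle point. A Gibbs free energy of activation adds to the electronic barrier the changes in zero-point energy, thermal enthalpy and, times minus the temperature, entropy. The electronic barrier of this step, 77.3 kcal/mol, becomes 74.1 kcal/mol in free energy: the correction amounts to -3.2 kcal/mol. Taken alone the entropy term amounts to -0.3 kcal/mol; with one molecule, translation is kept and rotation nearly so, and what changes is vibration. 194 steps counted for the class: a median correction of -1.7 kcal/mol, four in five between -3.4 kcal/mol and -0.6 kcal/mol; this step's correction lies inside that range. With only the electronic barrier of a further step in hand: take off 1.7 kcal/mol, keep 1.7 kcal/mol as margin; at least four of five counted steps lay inside. The rule's answer for this step is 75.6 kcal/mol, the calculated barrier 74.1 kcal/mol; they part by 1.5 kcal/mol: inside the margin.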